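The reaction, drawn for the acetoxymethyl member, is `CS/[CH:4]=[CH:8]/[CH:5]=[CH2:9].CC(=O)OC[CH:6]=[O:1]>>CS[C@H:4]1[CH:8]=[CH:5][CH2:9][C@@H:6](COC(C)=O)[O:1]1`. The methylthio group sits on C4, one terminus of the diene `[CH2:9]=[CH:5]/[CH:8]=[CH:4]/SC`, and C9 is the methylene end at the other terminus. The partner is an aldehyde, and its carbon C6 carries the one group that varies: an acetoxymethyl group in `CC(=O)OC[CH:6]=[O:1]` and a propyl group in `CCC[CH:6]=[O:1]`. Both groups attach to C6 through a methylene. In both members C9-C6 and C4-O1 form, and a six-membered ring closes. As drawn, C9-C5 and C8-C4 drop to single bonds, C5-C8 rises to a double bond, and C6-O1 drops to a single bond. The change therefore sits on an atom that gains a bond, and the ester oxygen of the acetoxymethyl group stands one carbon away from C6.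

From these structures the forecaster reasoned that the ester oxygen would pull electron density inductively away from the carbonyl. It expected this pull to lower the carbonyl's empty orbital and make the aldehyde a better electrophile toward the diene. It thought a propyl group would slightly raise that orbital as a weak donor. The forecaster expected the acetoxymethyl member to have the lower barrier, and it guessed a size for the gap.

Unless something else is named, barriers are counted from the separated molecules and given in electronic energy, in the gas phase, at ωB97M-V/def2-TZVP//B3LYP-D3(BJ)/def2-SVP. The direction of the difference: the blind forecast that the acetoxymethyl member would have the lower barrier holds: the barrier in electronic energy above the separated molecules at ωB97M-V/def2-TZVP//B3LYP-D3(BJ)/def2-SVP in the gas phase for the acetoxymethyl member, 19.1 kcal/mol, is lower than that for the propyl member, 21.8 kcal/mol. For the size of the gap, the blind forecast of 2.5 kcal/mol for the gap by which the acetoxymethyl member would lie below the other, both barriers taken in electronic energy above the separated molecules at ωB97M-V/def2-TZVP//B3LYP-D3(BJ)/def2-SVP in the gas phase, came out 0.2 kcal/mol too small, which counts as a hit. From one member to the other, the barrier in electronic energy above the separated molecules at ωB97M-V/def2-TZVP//B3LYP-D3(BJ)/def2-SVP in the gas phase of the propyl member lies 2.7 kcal/mol above that of the acetoxymethyl member.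

The transition states come next, and the bond orders are of Wiberg's kind, in the IAO basis, at B3LYP-D3(BJ)/def2-SVP. The varied group stands on C6, and C9-C6 is the forming bond at that atom. The other forming bond is C4-O1. For these two bonds, at the transition state of the acetoxymethyl member, C9-C6 is further along than C4-O1, and at the transition state of the propyl member, C4-O1 is less advanced than C9-C6. Across the pair, the two members are about the same in the mean share of their change in bond order that the two forming bonds have made, the share of its change in bond order that C9-C6 has made, the share of its change in bond order that C4-O1 has made and the synchronicity, all at the transition state. Placed on the path, the transition state is early in both members.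

A second pair of barriers completes the comparison: the barrier in electronic energy above the separated molecules at B3LYP-D3(BJ)/def2-SVP in the gas phase for the propyl member, 16.9 kcal/mol, is higher than that for the acetoxymethyl member, 11.3 kcal/mol. The end of the step gives another comparison: the reaction energy in electronic energy between the separate, relaxed molecules of the two sides at ωB97M-V/def2-TZVP//B3LYP-D3(BJ)/def2-SVP in the gas phase for the acetoxymethyl member, -27.7 kcal/mol, is lower than that for the propyl member, -26.4 kcal/mol.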